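Which groups sit on the reacting atoms as drawn? The step is `CC(=O)c1ccc([C:6](=[O:1])[N:5](C)[SiH3:9])cc1>>CC(=O)c1ccc(/[C:6]([O:1][SiH3:9])=[N:5]\C)cc1`. As drawn, from left to right, this step is a 1,3-shift of a silyl group from nitrogen to oxygen.

What does the nitrogen carry in the reactant? N5 has three neighbours: a methyl group, the silyl group with Si9, and the carbonyl carbon C6. It bears no hydrogen. Si9 bears three hydrogens, and N5 is its only other neighbour.

What stands on the carbon next to it? C6 is double-bonded to O1, single-bonded to N5, and joined to a benzene ring. O1 has C6 as its only neighbour. N5 and O1 are both bonded to C6 and are not bonded to each other.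

What else does the molecule hold? At the opposite end of the benzene ring stands an acetyl group with a carbonyl of its own. None of its atoms carries a label, and it is drawn alike on both sides of the arrow. The ring and the methyl group on nitrogen are also drawn alike on both sides.

Which bonds change? Four bonds are involved, all among Si9, N5, C6 and O1. Si9-N5 breaks. Si9-O1 forms. N5-C6 rises to a double bond. C6-O1 drops to a single bond.

What is new in the product? Reactant and product are isomers, and the product is a silyl imidate. C6 now bears the silylated oxygen O1 and the benzene ring, and N5 bears the methyl group and no silicon.

On geometries from B3LYP-D3(BJ)/def2-SVP throughout: electronic energies in the gas phase, with barriers from the reactant at its lowest located minimum. At B3LYP-D3(BJ)/def2-SVP this step's barrier is 12.0 kcal/mol, at ωB97M-V/def2-TZVP 10.3 kcal/mol: a move by -1.7 kcal/mol. Its class, 77 steps computed alike, has a median of -2.1 kcal/mol for that change, with eight of ten from -3.8 kcal/mol to -1.5 kcal/mol: this step lies inside that span. In eight of ten or more of these steps the class's median, added to the barrier at B3LYP-D3(BJ)/def2-SVP, gave the barrier at ωB97M-V/def2-TZVP to within 1.7 kcal/mol: on a next step of the class computed alike allow for that much. Held against this step: the sum, 9.9 kcal/mol, lies 0.4 kcal/mol from the barrier at ωB97M-V/def2-TZVP, 10.3 kcal/mol: inside the allowance.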